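In the reaction `O=c1o[cH:1][cH:7][cH:4][cH:5]1.[CH:2]#[CH:6]>>O=C1O[C@H:1]2[CH:7]=[CH:4][C@@H:5]1[CH:2]=[CH:6]2`, the ring oxygen sits on C1 and the carbonyl carbon of the ester group sits on C5, and these two atoms are the ends of the carbon chain C1, C7, C4, C5. As drawn, from left to right, this step is a Diels-Alder reaction of a 2-pyrone with an alkyne. The first molecule, `O=c1[cH:5][cH:4][cH:7][cH:1]o1`, is a six-membered ring of five carbons and one oxygen, with the ester group built into the ring. As drawn with localised bonds, it has double bonds at C7-C1 and C5-C4 and a single bond at C4-C7. Each of C1, C7, C4 and C5 carries one hydrogen, and C7 and C4 bear no other group. The second molecule, `[CH:2]#[CH:6]`, is an alkyne without substituents: C2 and C6 are joined by a triple bond, and each carries one hydrogen.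

Two bonds form, C5-C2 and C1-C6, and they tie the ends of the chain to the two alkyne carbons. C7-C1 drops to a single bond. C5-C4 drops to a single bond. C4-C7 rises to a double bond. C2-C6, a triple bond in the alkyne, is a double bond in the product. The bond from the ring oxygen to C1 and the bond from the carbonyl carbon to C5 are drawn in both reactant and product. The product, `O=C1O[C@H:1]2[CH:7]=[CH:4][C@@H:5]1[CH:2]=[CH:6]2`, contains a new ring of six carbons, C1, C7, C4, C5, C2 and C6, and C1 and C5 are now joined by three bridges of two atoms each: C7 and C4, C6 and C2, and the ester group. C1 now bears the ring oxygen, C7, C6 and one hydrogen; C5 bears the carbonyl carbon, C4, C2 and one hydrogen.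

Counted from the separated molecules; in this class two molecules meet at the saddle point; all at B3LYP-D3(BJ)/def2-SVP, geometries and harmonic frequencies too, as ideal gases at 298.15 K and 1 atm each. Added here are the changes in zero-point energy and thermal enthalpy and the entropy term, which is minus the temperature times the change in entropy. The barrier goes from 19.6 kcal/mol in electronic energy to 31.1 kcal/mol in free energy: by +11.5 kcal/mol. By itself the entropy term is +11.5 kcal/mol: two molecules that moved freely are one unit at the saddle point, and that motion is now vibration. 157 reactions counted for the class: a median correction of +13.5 kcal/mol, four in five between +12.4 kcal/mol and +14.8 kcal/mol; here it lies under that range. For a further reaction of the class: its electronic barrier plus 13.5 kcal/mol, margin 1.3 kcal/mol: enough in at least four of five counted reactions. This reaction's own sum, 33.1 kcal/mol, misses the computed 31.1 kcal/mol by 2.0 kcal/mol: outside the margin.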